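How high is the barrier for this step? Start from the drawing. `[Pd+:3](<-[OH:1][B-:2](O)([c:4]1ccc(cc1)F)O)(<-[P:6](C)(C)C)[c:5]1cccc(F)c1CNC(C1CCN(S(=O)(c2c(C)cc(cc2C)C)=O)CC1)=O>>[Pd:3]([c:4]1ccc(cc1)F)([c:5]1c(c(F)ccc1)CNC(=O)C1CCN(S(=O)(c2c(cc(cc2C)C)C)=O)CC1)(<-[P:6](C)(C)C)<-[OH:1][B:2](O)O` The step is an aryl transfer from boron to palladium (a transmetalation). Pd3-C4 forms and C4-B2 breaks. On Pd3 sit the boronate oxygen O1 and the aryl carbon C5, whose ring carries a fluorine and a side chain reaching through an amide to a piperidine, and the nitrogen of that piperidine bears a trimethylphenylsulfonyl group. Pd3 carries trimethylphosphine through P6. Boron B2 holds O1, two further hydroxyl groups and the fluorophenyl ring through C4, and the drawing gives it a negative charge against the positive charge on Pd3. C4 already touches Pd3 at the start, though the drawing shows no bond between the two. The source of both geometries and energies is the neural network potential OrbMol v2.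

The forecaster, given the drawing alone, saw the boronate held to the cationic metal through O1, with C4 already leaning on Pd3 in the site opposite P6, and judged that this ready-made small ring of Pd3, O1, B2 and C4 needed little reorganization. The electron-rich tetrahedral boron looked like a good aryl donor, and the para fluorine seemed to take only a little from C4. The forecaster pictured the aryl group sliding across with its ring roughly perpendicular to the square plane, while boron flattened and O1 stayed attached. The tension of the small ring and the strong pull of C5 on the site across from it still argued for a real but modest barrier. The saddle was placed early to central, with the metal already near a stretched bond to C4 and C4-B2 only moderately stretched, since the bridging carbon kept contact with both centres. The step was judged clearly downhill, as the charge separation vanished, the new metal-carbon bond formed and boron regained donation from its oxygens, with the weakly held O1 limiting the gain somewhat.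

Gas-phase electronic energy is meant, measured from the first minimum. The calculation found a saddle point 9.0 kcal/mol above the start. One starting conformer stands behind the barrier. On the barrier the forecaster offered 10.0 kcal/mol, which is 1.0 kcal/mol too high. The end lies 13.1 kcal/mol below the start. The final form faces a barrier of 22.1 kcal/mol for the way back. The guess for end minus start, -18.0 kcal/mol, was 4.9 kcal/mol too low. The potential was fitted to ωB97M-V in def2-TZVPD.

Those are the energies; the bonds come next. Pd3-C4 is 2.32 Å in the starting form, 2.16 Å at the top of the barrier and 2.07 Å in the final form. On the forming bond at the saddle point the forecaster gave 2.22 Å, which is 0.06 Å too long. C4-B2 is 1.66 Å in the starting form and 2.00 Å at the top of the barrier. On the breaking bond at the transition state the forecaster gave 1.85 Å, which is 0.15 Å too short. Boron follows. B2-O1 goes from 1.59 Å through 1.49 Å at the top of the barrier to 1.40 Å. At the top of the barrier the sum of the three oxygen-boron-oxygen angles at B2 comes to 342°; it is 329° in the starting form and 360° in the final form. Now turn to the metal. In the starting form Pd3-C5 is 1.99 Å, at the top of the barrier 1.99 Å, in the final form 1.97 Å. In the starting form the angle C5-Pd3-C4 is 106°, at the top of the barrier 92°, in the final form 89°. At the top of the barrier the four atoms on Pd3 pair off, C4 across from P6 and O1 across from C5. The angle P6-Pd3-C4 is 169° at the top of the barrier and 176° in the final form. No further arrangement of the groups round palladium was computed.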